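`C[C@H](C[Si](C)(C)C)[CH:6]=[O+:2][BH3-:5]`

A: C6 carries one hydrogen and a stereogenic carbon, and that carbon bears a methyl group and a trimethylsilylmethyl group. O2 is double-bonded to C6 and also bound to B5. B5 holds three hydrogens, one of them H5, and the drawing puts a formal plus on O2 and a formal minus on B5.

B: Write the whole step out.

A: `C[C@H](C[Si](C)(C)C)[CH:6]=[O+:2][BH3-:5]>>C[C@H](C[Si](C)(C)C)[CH2:6][O:2][BH2:5]`

B: What kind of step is it?

A: As drawn, from left to right, this step is a hydride shift from boron to carbon in the Lewis adduct of a borane and a carbonyl compound.

B: Which bonds must change?

A: H5-C6 forms and B5-H5 breaks, while C6-O2 drops to a single bond. On the right, O2 stands between C6 and B5, and neither O2 nor B5 carries a formal charge.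

B: What would one expect from the structures alone, before any energy?

A: The forecaster reasoned that coordination to boron would activate C6. It reasoned that the boron would be hydridic and that the adduct would hold H5 close to C6. It expected the groups on the stereogenic carbon to temper C6 only slightly. The forecaster thought those features would ease the shift of H5.

B: And the energy of the whole step?

A: The forecaster argued that a weak boron-hydrogen bond and a carbonyl pi bond would be exchanged for a strong carbon-hydrogen bond and a very strong boron-oxygen bond. It expected the charge separation of the adduct to be relieved as well. That exchange should make the step run downhill.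

B: Then let us have the calculation.

A: The level is ωB97M-V/def2-TZVP//B3LYP-D3(BJ)/def2-SVP in the gas phase and the energies are given in electronic energy, unless something else is named; a barrier is counted from the reactant at its lowest located minimum.

B: How high is the climb from the adduct?

A: The barrier in electronic energy above the reactant at its lowest located minimum in the gas phase, always with the saddle point and the minima on both sides as optimised at B3LYP-D3(BJ)/def2-SVP, comes to 16.2 kcal/mol at B3LYP-D3(BJ)/def2-SVP, 15.6 kcal/mol at M06-2X/6-31G(d), 14.7 kcal/mol at ωB97X-D/6-311+G(d,p), 15.4 kcal/mol at ωB97X-D/def2-SVP and 14.6 kcal/mol at ωB97M-V/def2-TZVP.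

B: Take the barrier against the blind forecast.

A: The blind forecast of 14.0 kcal/mol for the barrier in electronic energy above the reactant at its lowest located minimum at ωB97M-V/def2-TZVP//B3LYP-D3(BJ)/def2-SVP in the gas phase came out 0.6 kcal/mol too low, which counts as a hit.

B: Now line each level up against the one that made the geometries. The first?

A: Set against B3LYP-D3(BJ)/def2-SVP, M06-2X/6-31G(d)//B3LYP-D3(BJ)/def2-SVP moves the barrier, counted from the reactant at its lowest located minimum, by 0.6 kcal/mol, which counts as about the same, both in electronic energy in the gas phase.

B: The second?

A: Set against B3LYP-D3(BJ)/def2-SVP, ωB97X-D/def2-SVP//B3LYP-D3(BJ)/def2-SVP moves the barrier, counted from the reactant at its lowest located minimum, by 0.8 kcal/mol, which counts as about the same, both in electronic energy in the gas phase.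

B: And the third?

A: Set against B3LYP-D3(BJ)/def2-SVP, ωB97X-D/6-311+G(d,p)//B3LYP-D3(BJ)/def2-SVP lowers the barrier, counted from the reactant at its lowest located minimum, by 1.5 kcal/mol, both in electronic energy in the gas phase.

B: Where does the step lead?

A: The path ends with a reaction energy in electronic energy between the minima at the two ends of the path at ωB97M-V/def2-TZVP//B3LYP-D3(BJ)/def2-SVP in the gas phase that comes to -37.5 kcal/mol. Beside it stands a reaction energy in electronic energy between the minima at the two ends of the path at B3LYP-D3(BJ)/def2-SVP in the gas phase that comes to -37.0 kcal/mol. The calculation also has a reaction energy in electronic energy between the separate, relaxed molecules of the two sides at ωB97M-V/def2-TZVP//B3LYP-D3(BJ)/def2-SVP in the gas phase that comes to -35.8 kcal/mol. The blind forecast of -38.0 kcal/mol for the reaction energy in electronic energy between the separate, relaxed molecules of the two sides at ωB97M-V/def2-TZVP//B3LYP-D3(BJ)/def2-SVP in the gas phase came out 2.2 kcal/mol too low.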